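The dimethylcarbamoyl member: `CN(C)C(=O)[C@@H:8]1[CH2:7][O:4][C:9]1=O>>CN(C)C(=O)[CH:8]=[C:9]=O.[CH2:7]=[O:4]`

The 2-pyridyl member: `O=[C:9]1[O:4][CH2:7][C@H:8]1c1ccccn1>>O=[C:9]=[CH:8]c1ccccn1.[O:4]=[CH2:7]`

The two reactions shown share their class: either one, taken from left to right as drawn, is a [2+2] cycloreversion of a beta-lactone to a ketene and a carbonyl compound.

The single change between the two structures is the group on C8: a dimethylcarbamoyl group in the dimethylcarbamoyl member, a 2-pyridyl ring in the 2-pyridyl member. The left-hand side of each reaction is one molecule, a lactone with a four-membered ring. Its ring atoms are the methylene carbon C7, O4, the carbonyl carbon C9 and C8, bonded in that order. The right-hand side is two molecules: the ketene, built on C8 and C9, and formaldehyde, made of C7 and O4. In both members, C8-C7 breaks and O4-C9 breaks. C8-C9 rises to a double bond, and C7-O4 rises to a double bond. The varied group sits directly on C8, an atom whose bonds change, on both sides of the arrow. In the dimethylcarbamoyl member the amide carbonyl carbon is the atom bonded to C8; in the 2-pyridyl member it is the ring carbon next to the pyridine nitrogen. On the left-hand side, C8 has C7 and C9 as ring neighbours. On the right-hand side, the group stands on the ketene, and formaldehyde carries none of it.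

Lower means more negative or less positive, and a lower member is named only where the two differ by more than 1.0 kcal/mol; one definition serves both members: right-hand side less left-hand side, taken between the separate, relaxed molecules of the two sides; neither the kind of energy nor the level changes: each number is an electronic reaction energy at B3LYP-D3(BJ)/def2-SVP; in the solvent model no structure is relaxed again: reactants and products stand as optimised in the gas phase.

The reaction energies in the gas phase are 34.5 kcal/mol (the dimethylcarbamoyl member) and 32.2 kcal/mol (the 2-pyridyl member): a difference of 2.3 kcal/mol, and the 2-pyridyl member lies lower.

Taken in a conductor-like polarizable continuum model of acetonitrile, the reaction energy is 33.3 kcal/mol in the dimethylcarbamoyl member's case and 31.9 kcal/mol in the 2-pyridyl member's, so that the 2-pyridyl member lies 1.4 kcal/mol lower.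

The difference, the 2-pyridyl member's reaction energy less the dimethylcarbamoyl member's, is itself a reaction energy: that of a formal exchange, the 2-pyridyl member's reaction run forwards and the dimethylcarbamoyl member's run backwards.

The step from the gas phase to the conductor-like model of acetonitrile changes the reaction energy of the dimethylcarbamoyl member by -1.2 kcal/mol and that of the 2-pyridyl member by -0.3 kcal/mol; the difference was -2.3 kcal/mol and becomes -1.4 kcal/mol: a change of 0.9 kcal/mol.

In this class, where 170 pairs of 138 reactions are counted, signs aside, the median is 0.4 kcal/mol for a reaction energy's shift and 0.5 kcal/mol for a difference's change, and 1.0 kcal/mol bounds the change in eight pairs out of ten; for the 136 pairs that can be ranked in the gas phase, the ranking in the conductor-like model of acetonitrile is the same in 129, reversed in none and too close to call in 7; that count includes this pair.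

Given a further pair from this class, the difference in the gas phase is kept as the estimate in the conductor-like model of acetonitrile, with 1.0 kcal/mol either way covering eight cases out of ten; in 129 of the 136 ranked pairs the lower member stays the same; here the difference is no steadier than a single reaction energy, whose median shift is 0.4 kcal/mol against 0.5 kcal/mol; the counts compare one setting with the other and give no verdict on the continuum model.

This pair's own difference changes by 0.9 kcal/mol between the two settings, within the rule's 1.0 kcal/mol; and the 2-pyridyl member keeps the lower reaction energy from the gas phase to the conductor-like model of acetonitrile.

How often such an estimate holds was counted on some computed cases of the class; for further cases it may hold less often.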